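A forecaster working blind on this case had the structures before it, together with the bonds that change, the level and the medium; it had no number from the calculation. The step as drawn is `C/[CH:4]=[CH:6]/[CH:3]=[CH2:9].O=C[C:8](Cl)=[CH2:1]>>C[C@@H:4]1[CH:6]=[CH:3][CH2:9][CH2:1][C@:8]1(Cl)C=O`. The step drawn here, read from left to right, is a Diels-Alder reaction. Partner A is `[CH2:9]=[CH:3]/[CH:6]=[CH:4]/C`, which bears C3, C4, C6 and C9, and partner B is `[CH2:1]=[C:8](Cl)C=O`, which bears C1 and C8. C4 carries the methyl group, C8 carries the chlorine and the formyl group, and C9 and C1 are the methylene ends. The new bonds C9-C1 and C4-C8 close a six-membered ring in the product. In that ring C3-C6 rises to a double bond, while C9-C3, C6-C4 and C1-C8 each drop to a single bond.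

The forecaster reasoned that the formyl group and the chlorine would draw electron density out of partner B. It thought that the main interaction should be donation from partner A into the low-lying empty orbital of partner B. The forecaster reasoned that the largest orbital coefficients would sit on C1 and C9, and that C9-C1 should be the bond furthest along. The forecaster argued that bringing C4 and C8 close would cost repulsion among the methyl, chlorine and formyl groups, and that the transition state would avoid it by leaving C4-C8 long. It concluded that C9-C1 should stand near a normal forming-bond distance and that C4-C8 should stay much longer. The forecaster inferred that the transition state would be early, since the shorter bond would still lie above its final length and the longer one would have barely begun. The forecaster reasoned that an activated dienophile, a dispersion-corrected functional and a small basis set should all keep the barrier down.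

The optimised saddle point has a C9-C1 distance of 2.01 Å at the transition state. The forecast of 2.05 Å for C9-C1 proved 0.04 Å too long, which counts as a hit. The other forming bond comes in at a C4-C8 distance of 2.72 Å. The forecast of 2.55 Å for C4-C8 proved 0.17 Å too short. The product end of the path has a C9-C1 distance of 1.54 Å at the product end of the path and a C4-C8 distance of 1.57 Å.

Distances alone leave open how much bonding each contact carries. The charges are IAO charges and the bond orders are of Wiberg's kind, in the IAO basis. The saddle point carries a bond order of 0.49 for C9-C1 at the transition state and a bond order of 0.16 for C4-C8. Within partner A, the same structure has a bond order of 1.33 for C3-C6, a bond order of 1.43 for C9-C3 and a bond order of 1.58 for C6-C4. Partner B contributes a bond order of 1.41 for C1-C8. Set against the two ends of the path, C9-C1 stands at 48% of its change in bond order, and C4-C8 stands at 16% of its change in bond order. On average the two forming bonds stand at 32% of their change in bond order. The blind forecast that the transition state would be early holds: this is an early transition state.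

The orbitals of the separated partners come next. The gap from the HOMO of partner A to the LUMO of partner B at B3LYP-D3(BJ)/def2-SVP, 3.8 eV, is smaller than the gap from the HOMO of partner B to the LUMO of partner A at B3LYP-D3(BJ)/def2-SVP, 6.8 eV. As for the electrons at the saddle point, partner A has given up 0.19 e of charge at the transition state, and partner B has taken up 0.19 e of charge at the transition state.

The energies remain, and unless something else is named, barriers are counted from the separated molecules and given in electronic energy, in the gas phase, at B3LYP-D3(BJ)/def2-SVP. Between the two ends of the step lies a reaction energy that comes to -44.8 kcal/mol in electronic energy between the separate, relaxed molecules of the two sides at B3LYP-D3(BJ)/def2-SVP in the gas phase. For the height of the saddle point, the same structures give a barrier of 16.5 kcal/mol in electronic energy above the separated molecules at B3LYP/6-31G(d)//B3LYP-D3(BJ)/def2-SVP in the gas phase. A second method gives a barrier of 13.9 kcal/mol in electronic energy above the separated molecules at ωB97M-V/def2-TZVP//B3LYP-D3(BJ)/def2-SVP in the gas phase. A third gives a barrier of 4.2 kcal/mol in electronic energy above the separated molecules at PBE0-D3(BJ)/def2-SVP//B3LYP-D3(BJ)/def2-SVP in the gas phase. For the two partners at the saddle point, the 15.8 kcal/mol of electronic energy to distort partner A, the 10.2 kcal/mol of electronic energy to distort partner B and the electronic interaction energy of -20.1 kcal/mol between them add up to the barrier of 5.9 kcal/mol in electronic energy above the separated molecules at B3LYP-D3(BJ)/def2-SVP in the gas phase. The blind forecast of 12.0 kcal/mol for the barrier in electronic energy above the separated molecules at B3LYP-D3(BJ)/def2-SVP in the gas phase proved 6.1 kcal/mol too high.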